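The bonds to make and break can be read straight from the reaction as drawn, `COC(=O)[C:2](C#N)=[N+:7]=[N-:9].N#CC[CH:6]=[CH2:3]>>COC(=O)[C@:2]1(C#N)[N:7]=[N:9][C@@H:6](CC#N)[CH2:3]1`. Two bonds form: C2-C3 and N9-C6. Nothing is cut outright, but two double bonds give way: C2-N7 drops to a single bond and C3-C6 drops to a single bond.

Take the diazo compound `COC(=O)[C:2](C#N)=[N+:7]=[N-:9]`. Its carbon, C2, carries a methyl ester and a cyano group, and it is tied to a chain of two nitrogens, with N7 in the middle and N9 at the end. As drawn, N7 bears the formal plus and N9 the formal minus. The partner `[CH2:3]=[CH:6]CC#N` is a terminal alkene: C3 is its methylene end, and C6 carries the cyanomethyl group.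

So the two ends of the three-atom unit, C2 and N9, are the atoms that take up the alkene. C2 goes to the methylene end C3, and N9 goes to C6, the carbon with the side chain. N7 stays between them, bonded to C2 and N9.

In the product `COC(=O)[C@@:2]1(C#N)[CH2:3][C@H:6](CC#N)[N:9]=[N:7]1` these atoms make up a five-membered ring, running C2, N7, N9, C6, C3 around it. N7-N9 is drawn as a double bond in the diazo compound and again in the product, and the formal plus and minus are gone. C2 keeps the ester and the cyano group and is now a quaternary ring carbon. C3 is the ring methylene between C2 and C6, and C6 holds one hydrogen and the cyanomethyl group. C2 and C6 are stereocentres in the product as drawn.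

The calculation treats all this as one step with one saddle point, where the reacting atoms form a ring of five atoms and the ester carbonyl group is s-cis to the C2-N7 bond. How high is that saddle point?

Energies are electronic, at B3LYP-D3(BJ)/def2-SVP; the barrier is counted from the complex of the two partners; each number in a solvent rests on single points at the gas-phase geometries and is set against the gas phase; 0.5 kcal/mol or less counts as about the same. For this step the calculation finds a barrier of 22.3 kcal/mol in the gas phase. Acetonitrile lowers the barrier by 0.1 kcal/mol in the conductor-like model and lowers it by 1.2 kcal/mol in SMD: the first counts as about the same as in the gas phase. Toluene leaves the barrier unchanged to the tenth of a kcal/mol in the conductor-like model and lowers it by 0.7 kcal/mol in SMD: the first counts as about the same as in the gas phase. In the conductor-like model the barrier comes out about the same in acetonitrile and in toluene: 0.1 kcal/mol apart. Charges are IAO charges. The labelled atoms are C2, N7 and N9 of the diazo unit and C3 and C6, the two alkene carbons; at them C2-C3 and N9-C6 form, and C2-N7 and C3-C6 drop to single bonds. Signs aside, the labelled atoms bear 0.20 e less charge at the transition state than at the reactant end of the path. Of every 100 steps computed alike whose labelled atoms bear over 0.10 e less charge, signs aside, at the transition state, acetonitrile in the conductor-like model lowers the barrier in 31, leaves it about the same in 36 and raises it in 33: this step is one of the 36 with about the same barrier; in SMD acetonitrile lowers this step's barrier.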